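To the forecaster, both molecules in this line looked electron-poor: `O=c1o[cH:1][cH:2][cH:9][cH:5]1.CC[C:7](C(=O)OC)=[CH2:3]>>CC[C@@:7]1(C(=O)OC)[C@H:1]2OC(=O)[C@H:5]([CH:9]=[CH:2]2)[CH2:3]1`. As drawn, from left to right, this step is a Diels-Alder reaction of a 2-pyrone with an alkene. Partner A is `O=c1[cH:5][cH:9][cH:2][cH:1]o1`, which bears C1, C2, C5 and C9, and partner B is `[CH2:3]=[C:7](CC)C(=O)OC`, which bears C3 and C7.

Before any energy comes up, read the drawing with me. C1 carries the ring oxygen, C5 stands next to the ring carbonyl, C3 is the methylene end of the alkene, and C7 bears the ethyl group and the ester group. What has to happen? Two bonds form, C5-C3 and C1-C7. You can also see that C3-C7 drops to a single bond and that C9-C2 rises to a double bond.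

Now take the forecaster's reasoning, so that you can walk along with it. The forecaster reasoned that this poor electronic match would make the step slow. It reasoned that forming a quaternary centre at C7 would add to the cost. The forecaster expected a further cost from the freedom that would be lost on going from the complex to the transition state.

And the two new bonds? The forecaster reasoned that the ethyl group and the ester group on C7 would push C1-C7 out. The forecaster pictured C5-C3 as a bond between two open centres that would lie close to a typical forming bond. C1-C7 should stay longer than that. Overall, bond formation at the transition state should look central.

Now you leave that reasoning behind and open the calculation. What does the saddle point look like? The optimised structure has a single imaginary frequency of 468i cm-1, and the path has a single stage. At the saddle point, the carbonyl group conjugated with the reacting C3-C7 double bond lies s-cis to that bond.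

Start with the bond at the methylene end. Here you find C5-C3 at 2.09 Å at the transition state; the forecast of 2.12 Å for C5-C3 is 0.03 Å longer than the calculated value and counts as a hit. Now go to the bond at the ring-oxygen end. The saddle point places C1-C7 at 2.28 Å. The forecast of 2.65 Å for C1-C7 is 0.37 Å longer than the calculated value. The path ends with C5-C3 at 1.56 Å at the product end of the path and C1-C7 at 1.57 Å.

How far have the bonds come at the saddle point? The charges are IAO charges and the bond orders are of Wiberg's kind, in the IAO basis, at B3LYP-D3(BJ)/def2-SVP. The ring of partner A shows a C9-C2 bond order of 1.50 at the transition state, a C5-C9 bond order of 1.31 and a C2-C1 bond order of 1.36. Partner B has a C3-C7 bond order of 1.38. The two new bonds stand at a C5-C3 bond order of 0.46 and a C1-C7 bond order of 0.33. Put as progress, C5-C3 has made 48% of its change in bond order, and C1-C7 has made 35% of its change in bond order. The two forming bonds have made 41% of their change in bond order on average. The calculation also reports a synchronicity of 0.85 at the transition state. The blind forecast that the transition state would be central holds: the transition state is central.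

What does all this cost you? Now the energies. Barriers are counted from the complex of the two partners; unless something else is named they are given in free energy (low modes after Grimme, 1 M), in the gas phase, at ωB97M-V/def2-TZVP//B3LYP-D3(BJ)/def2-SVP. The calculation charges 22.3 kcal/mol of electronic energy to distort partner A into its transition-state shape at B3LYP-D3(BJ)/def2-SVP in the gas phase. Beside it stands 13.1 kcal/mol of electronic energy to distort partner B into its transition-state shape at B3LYP-D3(BJ)/def2-SVP in the gas phase. Once the two meet, you get an electronic interaction energy of -23.2 kcal/mol between the two distorted partners at the transition state at B3LYP-D3(BJ)/def2-SVP in the gas phase. The step as a whole comes with a reaction energy in free energy (low modes after Grimme, 1 M) between the minima at the two ends of the path at ωB97M-V/def2-TZVP//B3LYP-D3(BJ)/def2-SVP in the gas phase that comes to -18.1 kcal/mol.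

So how high is the climb from the complex? On the geometries optimised at B3LYP-D3(BJ)/def2-SVP, the saddle point's and those of the minima on both sides, the barrier in free energy (low modes after Grimme, 1 M) above the complex of the two partners in the gas phase comes to 23.3 kcal/mol at B3LYP-D3(BJ)/def2-SVP, 23.4 kcal/mol at B3LYP-D3(BJ)/6-31G(d), 25.5 kcal/mol at B3LYP-D3(BJ)/def2-TZVP, 20.8 kcal/mol at PBE0-D3(BJ)/def2-TZVP and 25.6 kcal/mol at ωB97M-V/def2-TZVP. The blind forecast of 28.0 kcal/mol for the barrier in free energy (low modes after Grimme, 1 M) above the complex of the two partners at ωB97M-V/def2-TZVP//B3LYP-D3(BJ)/def2-SVP in the gas phase lies 2.4 kcal/mol over the calculated value.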